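Given the step `CO[C:3](=O)[CH-:9][N+:8](C)(C)[CH2:7]/[CH:6]=[CH:2]/C(F)(F)F>>CO[C:3](=O)[C@H:9]([N:8](C)C)[C@H:2](C(F)(F)F)[CH:6]=[CH2:7]`, how high is its barrier, how long are C2-C9 and C7-N8 at the transition state, and where on the path does that transition state lie?

The forecaster could see the structures, the bonds that change, the level and the medium; it could see no number of the calculation. In the reactant, C9 carries the formal negative charge and the ester group, and it is bonded to N8. N8 carries the formal positive charge and two methyl groups, and it is bonded to C7. C7 is a methylene carbon bonded to C6, C6 and C2 share the double bond, and C2 bears the trifluoromethyl group. Comparing the two sides of the arrow, C2-C9 forms and C7-N8 breaks, C2-C6 drops to a single bond and C6-C7 rises to a double bond. As drawn, from left to right, this step is a [2,3]-sigmatropic rearrangement of an allylic sulfonium or ammonium ylide.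

The forecaster reasoned that the ester group on C9 should spread the carbanion's charge and weaken it as a nucleophile, which should raise the barrier somewhat. It reasoned that the trifluoromethyl group should make C2 the electrophilic end (probably a mistake, since that group usually makes the far alkene carbon, here C6, the electrophilic one) and help the attack at C2, but that its size should resist close approach. The forecaster judged that these effects would roughly cancel, and it inferred its barrier from that balance. The forecaster expected C7-N8 to be stretched beyond its normal length, since a bond to ammonium nitrogen should break willingly. It expected C2-C9 to be still long and only partly formed. From its premise about the electrophilic end, the forecaster argued that the pull of the trifluoromethyl group should let bond formation at C2 begin in good time, and that the transition state should be central.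

Now the calculation. The height of the climb comes first. Unless the sentence names something else, read every energy as electronic energy with zero-point energy at ωB97M-V/def2-TZVP on geometries from B3LYP-D3(BJ)/def2-SVP in the gas phase and every barrier as measured from the minimum at the reactant end of the path. The calculation gives an 8.7 kcal/mol barrier above the minimum at the reactant end of the path, in electronic energy with zero-point energy at ωB97M-V/def2-TZVP//B3LYP-D3(BJ)/def2-SVP in the gas phase. The blind forecast of 17.0 kcal/mol for the barrier in electronic energy with zero-point energy above the minimum at the reactant end of the path at ωB97M-V/def2-TZVP//B3LYP-D3(BJ)/def2-SVP in the gas phase came out 8.3 kcal/mol too high. Over the whole step, the calculation reports a reaction energy that comes to -38.8 kcal/mol between the minima at the two ends of the path, in electronic energy with zero-point energy at ωB97M-V/def2-TZVP//B3LYP-D3(BJ)/def2-SVP in the gas phase.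

The transition state itself has a single imaginary frequency of 298i cm-1. Turning to the forming bond, the calculation has C2-C9 measuring 1.54 Å at the product end of the path and C2-C9 measuring 2.85 Å at the transition state. The forecast of 2.25 Å for C2-C9 came out 0.60 Å too short. The breaking bond enters with C7-N8 measuring 1.56 Å at the reactant end of the path and reaches C7-N8 measuring 1.90 Å at the transition state. The forecast of 2.05 Å for C7-N8 came out 0.15 Å too long, which counts as a hit. The motion at the saddle point is next. C7-N8 makes up 98% of the stretching of the two forming and breaking bonds in the imaginary mode, and C2-C9 makes up 2% of the stretching of the two forming and breaking bonds in the imaginary mode.

How far each bond has come is the last question. By bond order is meant the Wiberg bond order in the IAO basis, by charge the IAO charge, at B3LYP-D3(BJ)/def2-SVP. The optimised structure has a bond order of 0.13 for C2-C9 at the transition state and a bond order of 0.54 for C7-N8. Along the allylic chain stand a bond order of 1.69 for C2-C6 and a bond order of 1.23 for C6-C7. At the ester carbon stands a bond order of 1.22 for C3-C9. The two atoms that bear the formal charges come next. The calculation places -0.40 e on C9 at the reactant end of the path and -0.29 e on C9 at the transition state. It places 0.09 e on N8 at the reactant end of the path and 0.04 e on N8 at the transition state. Reckoned against the whole path, C2-C9 stands at 11% of its change in bond order, and C7-N8 stands at 38% of its change in bond order. At the transition state, C2-C9 is less advanced than C7-N8. Along the path C7-N8 changes before C2-C9. Along the path the bonds change in one stage. The pair has a synchronicity of 0.44 at the transition state. The two forming and breaking bonds have made 24% of their change in bond order on average at the transition state. The blind forecast that the transition state would be central does not hold: the transition state is early.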